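Which nitrogen of the chain ends up bonded to the nitro-bearing carbon: the terminal one, or the one that carries the ring?

Let us put the two partners on the board. The first is `Fc1cccc([N:7]=[N+:9]=[N-:8])c1`: N7 carries the fluorinated benzene ring, N9 stands in the middle of the chain, and N8 is the terminal nitrogen. The second is `C/[CH:3]=[CH:6]\[N+](=O)[O-]`: C3 carries the methyl group, C6 carries the nitro group, and a double bond joins them. The two ends of the chain can add across that double bond, and each pairing closes a ring of five atoms.

We write out one pairing in full: `Fc1cccc([N:7]=[N+:9]=[N-:8])c1.C/[CH:3]=[CH:6]\[N+](=O)[O-]>>C[C@@H:3]1[N:7](c2cccc(F)c2)[N:9]=[N:8][C@@H:6]1[N+](=O)[O-]`. On this path N7-C3 forms and N8-C6 forms, and the nitro-bearing carbon ends up bonded to the terminal nitrogen, in `C[C@H]1[C@@H]([N+](=O)[O-])N=NN1c1cccc(F)c1`. Now we swap the ends: `Fc1cccc([N:7]=[N+:9]=[N-:8])c1.C/[CH:3]=[CH:6]\[N+](=O)[O-]>>C[C@@H:3]1[N:8]=[N:9][N:7](c2cccc(F)c2)[C@@H:6]1[N+](=O)[O-]`. Here N7-C6 forms and N8-C3 forms, and the nitro-bearing carbon ends up bonded to the substituted nitrogen, in `C[C@@H]1N=NN(c2cccc(F)c2)[C@@H]1[N+](=O)[O-]`. The same four atoms carry the new bonds on both paths, and the pairing is what differs.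

Three questions now stand on the board. How far has each new bond come at each saddle point? How high is each barrier? And in what do the two transition states differ?

We walk along the terminal-nitrogen path, with one convention in place. Bond orders are Wiberg bond orders in the IAO basis and charges are IAO charges, at B3LYP-D3(BJ)/def2-SVP. Looking at the new bonds on this path, N7-C3 has made 38% of its change in bond order at the transition state of the nitro-bearing carbon at terminal nitrogen path, and N8-C6 has made 35% of its change in bond order.

Now we cross to the rival path. There the reacting atoms form a ring of five atoms at the transition state. Looking at its new bonds, N7-C6 has made 30% of its change in bond order at the transition state of the nitro-bearing carbon at substituted nitrogen path, and N8-C3 has made 46% of its change in bond order.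

With both saddle points drawn, we can ask how high they stand. Here the level is ωB97M-V/def2-TZVP//B3LYP-D3(BJ)/def2-SVP in the gas phase, energies are told in electronic energy and a barrier is measured from the separated molecules, save where something else is named. Turning to the barriers themselves, from the nitro-bearing carbon at substituted nitrogen path to the nitro-bearing carbon at terminal nitrogen path the barrier in electronic energy above the separated molecules at ωB97M-V/def2-TZVP//B3LYP-D3(BJ)/def2-SVP in the gas phase goes down by 1.2 kcal/mol, from 18.7 kcal/mol to 17.5 kcal/mol. Putting the fork to the calculation, the nitro-bearing carbon at terminal nitrogen path is favoured over the nitro-bearing carbon at substituted nitrogen path, of the paths computed.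

What differs between the two transition states? We take it one question at a time. Do the two new bonds keep pace with each other on each path? N8-C3 is further along than N7-C6 at the transition state of the nitro-bearing carbon at substituted nitrogen path, whereas N7-C3 and N8-C6 are about equally far along at the transition state of the nitro-bearing carbon at terminal nitrogen path. Where does each saddle point lie along its path? The transition state is early in both paths.

And the charges? The two paths are about the same in the charge on N7 and the charge on N8, all at the transition state. The two carbons are the atoms to look at next. On the terminal-nitrogen path the calculation has -0.13 e on C6 at the transition state of the nitro-bearing carbon at terminal nitrogen path and -0.06 e on C3. On the substituted-nitrogen path it has -0.09 e on C6 at the transition state of the nitro-bearing carbon at substituted nitrogen path and -0.09 e on C3.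

We move to the far end of each path and set the two products beside the starting molecules. The reaction energy in electronic energy between the separate, relaxed molecules of the two sides at ωB97M-V/def2-TZVP//B3LYP-D3(BJ)/def2-SVP in the gas phase on the nitro-bearing carbon at terminal nitrogen path, -28.5 kcal/mol, is higher than that on the nitro-bearing carbon at substituted nitrogen path, -34.1 kcal/mol.

One question remains on the board: what do the two barriers look like at the level of the geometries? The barrier in electronic energy above the separated molecules at B3LYP-D3(BJ)/def2-SVP in the gas phase on the nitro-bearing carbon at substituted nitrogen path, 12.4 kcal/mol, and that on the nitro-bearing carbon at terminal nitrogen path, 12.3 kcal/mol, are about the same.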